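Student: In `C1C[C:8](=[O+:6][O-:4])C1.N#CCC[NH2:7]>>N#CCC[NH:7][C:8]1([O:6][OH:4])CCC1`, which bonds have to be made and broken, and what does the count of molecules on each side say about the step?

Tutor: C8-N7 and O4-H7 have to be made, and N7-H7 has to be broken. As drawn, from left to right, this step is an addition of an N-H bond across a carbonyl oxide.

Take the two molecules on the left one at a time. The carbonyl oxide is `C1C[C:8](=[O+:6][O-:4])C1`, and its carbon skeleton is a four-membered ring. C8 belongs to that ring and is drawn with a double bond to O6. O6 carries a formal positive charge, and the terminal oxygen O4 carries a formal negative charge. The amine is `N#CCC[NH2:7]`, a primary amine on a chain of two methylene groups that ends in a cyano group. N7 bears two hydrogens, and one of them is named H7.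

On the right stands one molecule, `N#CCC[NH:7][C:8]1([O:6][OH:4])CCC1`, which has no formal charges. C8-N7 is the new bond that joins the two halves, and N7 is now the nitrogen of a secondary amine. C8-O6 drops to a single bond, which leaves C8 with four single bonds. N7-H7 is lost. O4-H7 is a new bond, and O4 now ends a hydroperoxide group.

A single level serves throughout, B3LYP-D3(BJ)/def2-SVP in the gas phase, for geometries and harmonic frequencies too; throughout this class two molecules become one; both reaction energies are differences between the separate, relaxed molecules of the two sides, product side less reactant side; 298.15 K, every species an ideal gas at 1 atm; the entropy term means minus the temperature times the entropy of the product side less that of the reactant side, so lost entropy shows as a plus. A correction of +16.6 kcal/mol leads from this step's reaction energy of -51.0 kcal/mol in electronic energy to -34.4 kcal/mol in free energy. The entropy term alone comes to +13.9 kcal/mol: the product is one molecule where two moved and turned freely, and that motion is now vibration; beside the entropy term stands +2.7 kcal/mol of zero-point energy and thermal enthalpy. Whatever the class, over 30,148 computed steps in which two molecules become one, the largest with 28 non-hydrogen atoms, the median correction is +18.1 kcal/mol, four in five from +16.0 kcal/mol to +19.8 kcal/mol; where no class is known, the rule by the count of molecules serves: add 18.1 kcal/mol to the electronic reaction energy and keep a margin of 2.1 kcal/mol. That count is mostly of cycloadditions, though, and a whole class of any kind can lie outside its margin, often at about 15 kcal/mol. Narrowed to this class (41 counted steps) the median correction is +15.8 kcal/mol and four in five fall between +13.9 kcal/mol and +17.2 kcal/mol; this step lies inside that range. The class's rule gives a further step's reaction energy in free energy as its electronic reaction energy plus 15.8 kcal/mol, and its margin is 1.9 kcal/mol, and at least four in five of the counted corrections lie that near the median; what the margin covers is the correction's spread, not the error of a reaction energy. On this step, by the count of molecules alone, -51.0 kcal/mol plus 18.1 kcal/mol gives -32.9 kcal/mol, which lies 1.5 kcal/mol from the computed -34.4 kcal/mol: inside the count's margin of 2.1 kcal/mol. With the class known, -51.0 kcal/mol plus 15.8 kcal/mol comes to -35.2 kcal/mol, which leaves 0.8 kcal/mol to the computed -34.4 kcal/mol, inside the class's margin of 1.9 kcal/mol; of the two the class's rule lands nearer.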